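Take a look at the reaction as drawn: `C1(CCCCC1)n1nnc(CNC(=O)[C:2](=[CH2:9])[C@H]2CC3=C(C(C[C@H]3[C@@H](C)CC2)=O)C)c1.C[C:6](C)C>>C1C(n2cc(nn2)CNC([C:2]([C@H]2CC3[C@H]([C@H](CC2)C)CC(=O)C=3C)[CH2:9][C:6](C)(C)C)=O)CCCC1`. What sits on the reacting atoms? C9 is the methylene end of the alkene and carries two hydrogens. Its neighbour C2 carries the amide carbonyl group and a ring carbon. The amide nitrogen bears a methylene link to a triazole ring, and that ring bears a cyclohexyl group. And C6? It is the radical carbon of the tert-butyl radical, with three methyl groups on it. What happens here is an attack of a carbon radical at the methylene end of an alkene that bears a carbonyl group.

Which bonds change? One bond forms, C9-C6, and none breaks. C9-C2 drops to a single bond, and the product is drawn with its radical centre on C2. Two questions are open now. How far apart are C9 and C6 in the transition structure, and how does C9-C2 look there?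

Look at the alkene carbons, which show C9-C2 measuring 1.33 Å at the reactant end of the path. What about the saddle point itself? It has C9-C6 of length 2.30 Å at the saddle point, beside a C9-C2 separation of 1.36 Å in the transition state. The other side of the step has C9-C6 measuring 1.56 Å at the path's end, beside C9-C2 at 1.49 Å at the path's end.

Now you can turn to the energies. For these, numbers mean gas-phase free energy (1 atm, 298 K, Grimme's treatment of low modes), measured from the partners' complex. Both energies and geometries were taken from the neural network potential OrbMol v2. How high is the climb? For this addition the calculation yields a barrier that comes to 5.1 kcal/mol. And where does the step finish? The calculation puts it at a -19.3 kcal/mol reaction energy between the path's two minima. One arrangement and conformer of the partners was followed, and a lower one may exist. The potential stands in for ωB97M-V with def2-TZVPD.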